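In `O=C[C@@H]1[C@@H](C(F)(F)F)[C@@H:8]2[CH:4]=[CH:3][C@H:9]1[C:2](=O)[O:7]2>>O=[C:2]=[O:7].O=C[C@@H]1[C@@H](C(F)(F)F)[CH:8]=[CH:4][CH:3]=[CH:9]1`, two bonds have to break, C9-C2 and C8-O7, and no bond is drawn as forming between atoms that were unbonded. The reactant `O=C[C@@H]1[C@@H](C(F)(F)F)[C@@H:8]2[CH:4]=[CH:3][C@H:9]1[C:2](=O)[O:7]2` is built on a carbocycle of six ring atoms, spanned by a bridge of one carbonyl carbon and one ring oxygen. In the labelled drawing, C2 is attached to C9 and O7 is attached to C8, so the bridge C2-O7 links these two ring carbons. C3 and C4 form the double bond between them. The ring carbon next to C9 bears the formyl group, and the ring carbon next to C8 bears the trifluoromethyl group. As the bridge leaves, O7-C2 rises to a double bond, and the departing fragment is `O=C=O`. In the ring, C9-C3 rises to a double bond, C4-C8 rises to a double bond and C3-C4 drops to a single bond, which gives `O=C[C@H]1C=CC=C[C@@H]1C(F)(F)F`. As drawn, from left to right, this step is a retro-Diels-Alder loss of carbon dioxide from the bicyclic adduct of a 2-pyrone and an alkene.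

How high is the saddle point between these structures? What number does it carry in each kind of energy, and what number at each level on the same geometries? Energies are given in electronic energy at ωB97M-V/def2-TZVP//B3LYP-D3(BJ)/def2-SVP in the gas phase and a barrier is counted from the reactant at its lowest located minimum, unless something else is named. For this step, the calculation finds a 40.1 kcal/mol barrier at ωB97M-V/def2-TZVP//B3LYP-D3(BJ)/def2-SVP in the gas phase, in electronic energy, above the reactant at its lowest located minimum.

Zero-point energy is the energy that the vibrations of a molecule retain at absolute zero. With it included, the step has a 37.6 kcal/mol barrier at ωB97M-V/def2-TZVP//B3LYP-D3(BJ)/def2-SVP in the gas phase, in electronic energy with zero-point energy, above the reactant at its lowest located minimum. The same comparison exists at the level of the geometries: the barrier, counted from the reactant at its lowest located minimum, falls by 2.5 kcal/mol when electronic energy with zero-point energy takes the place of electronic energy at B3LYP-D3(BJ)/def2-SVP in the gas phase. Enthalpy comes next, with a 37.9 kcal/mol barrier at ωB97M-V/def2-TZVP//B3LYP-D3(BJ)/def2-SVP in the gas phase, in enthalpy, above the reactant at its lowest located minimum. There, the barrier, counted from the reactant at its lowest located minimum, falls by 2.2 kcal/mol when enthalpy takes the place of electronic energy at B3LYP-D3(BJ)/def2-SVP in the gas phase. Free energy then gives a 37.1 kcal/mol barrier at ωB97M-V/def2-TZVP//B3LYP-D3(BJ)/def2-SVP in the gas phase, in free energy (harmonic, 1 atm), above the reactant at its lowest located minimum. For this kind of energy, the barrier, counted from the reactant at its lowest located minimum, falls by 3.0 kcal/mol when free energy (harmonic, 1 atm) takes the place of electronic energy at B3LYP-D3(BJ)/def2-SVP in the gas phase. The treatment of the low modes enters with a 37.2 kcal/mol barrier at ωB97M-V/def2-TZVP//B3LYP-D3(BJ)/def2-SVP in the gas phase, in free energy (low modes after Grimme, 1 atm), above the reactant at its lowest located minimum. The standard state comes last, in the pair a 37.1 kcal/mol barrier at ωB97M-V/def2-TZVP//B3LYP-D3(BJ)/def2-SVP in the gas phase, in free energy (harmonic, 1 M), above the reactant at its lowest located minimum and a 37.2 kcal/mol barrier at ωB97M-V/def2-TZVP//B3LYP-D3(BJ)/def2-SVP in the gas phase, in free energy (low modes after Grimme, 1 M), above the reactant at its lowest located minimum.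

Now the structures stay and the method changes: one set of structures, the saddle point and the minima on both sides as optimised at B3LYP-D3(BJ)/def2-SVP, gives a barrier in electronic energy above the reactant at its lowest located minimum in the gas phase of 32.8 kcal/mol at B3LYP-D3(BJ)/def2-SVP, 32.3 kcal/mol at B3LYP/6-31G(d), 40.2 kcal/mol at M06-2X/6-311+G(d,p), 40.6 kcal/mol at M06-2X/def2-TZVP and 40.1 kcal/mol at ωB97M-V/def2-TZVP. Each of these values can be set beside the one from the level that made the geometries. The first comparison runs as follows: going from B3LYP-D3(BJ)/def2-SVP to B3LYP/6-31G(d)//B3LYP-D3(BJ)/def2-SVP, in electronic energy in the gas phase, moves the barrier, counted from the reactant at its lowest located minimum, by 0.5 kcal/mol: the two values count as about the same. Next, going from B3LYP-D3(BJ)/def2-SVP to M06-2X/6-311+G(d,p)//B3LYP-D3(BJ)/def2-SVP, in electronic energy in the gas phase, raises the barrier, counted from the reactant at its lowest located minimum, by 7.4 kcal/mol, and going from B3LYP-D3(BJ)/def2-SVP to M06-2X/def2-TZVP//B3LYP-D3(BJ)/def2-SVP, in electronic energy in the gas phase, raises the barrier, counted from the reactant at its lowest located minimum, by 7.8 kcal/mol.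

The step ends with a reaction energy of -6.5 kcal/mol at ωB97M-V/def2-TZVP//B3LYP-D3(BJ)/def2-SVP in the gas phase, in electronic energy, between the minima at the two ends of the path. The same path shows a reaction energy of -9.8 kcal/mol at B3LYP-D3(BJ)/def2-SVP in the gas phase, in electronic energy, between the minima at the two ends of the path.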